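On seeing `C[SiH:7](C)[C:6](c1cc(F)cc(F)c1)=[O:2]>>C[SiH:7](C)[O:2][C:6]c1cc(F)cc(F)c1`, the forecaster pictured Si7 bridging C6 and O2 in one intramolecular migration. As drawn, from left to right, this step is a 1,2-shift of silicon from carbon to oxygen in an acylsilane.

The drawing can be read plainly. In the reactant, Si7 carries two methyl groups and a hydrogen, and it is bonded to the carbonyl carbon C6. That carbon also bears the difluorophenyl ring, and O2 is joined to it by a double bond. In the product, Si7 is bonded to O2, and C6 is left with two neighbours, O2 and the ring. So Si7-C6 breaks, Si7-O2 forms, and C6-O2 drops to a single bond.

The forecaster reasoned that the strong preference of silicon for oxygen would favour the product side. It argued that the divalent carbon of the product would still be a high-energy carbene, and it concluded that the step should run uphill overall. The forecaster thought that the oxygen lone pair and the ring should stabilise that carbene. It reasoned that the two fluorine atoms would weaken this help and raise the barrier. The forecaster judged that the methyl groups and the hydrogen on silicon would offer no resistance to the bridging arrangement. From the uphill balance the forecaster inferred a late transition state that should resemble the product. At that saddle point, Si7-C6 should be stretched considerably yet remain unbroken. Si7-O2 should be well along toward its final length. A definite length was guessed for each of these two bonds. For a concerted migration ending uphill, a definite free-energy barrier was guessed as well.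

Geometry comes before energy here. Start with the bond that is lost. The minimum on the reactant side has Si7-C6 at 1.95 Å at the reactant end of the path, and the saddle point has Si7-C6 at 2.05 Å at the transition state. The forecast of 2.30 Å for Si7-C6 is 0.25 Å longer than the calculated value.

Now the bond that is made. In the calculation the product side shows Si7-O2 at 1.74 Å at the product end of the path, while the saddle point shows Si7-O2 at 1.86 Å at the transition state. The forecast of 1.92 Å for Si7-O2 is 0.06 Å longer than the calculated value and counts as a hit.

Energies are the next question. For them, here the level is ωB97M-V/def2-TZVP//B3LYP-D3(BJ)/def2-SVP in the gas phase, energies are told in free energy (low modes after Grimme, 1 M) and a barrier is measured from the minimum at the reactant end of the path, save where something else is named. In the calculation, the path has a single stage. For the overall balance of the step, the computed result is a reaction energy that comes to 23.2 kcal/mol between the minima at the two ends of the path, in free energy (low modes after Grimme, 1 M) at ωB97M-V/def2-TZVP//B3LYP-D3(BJ)/def2-SVP in the gas phase. The saddle point itself stands at a 29.4 kcal/mol barrier above the minimum at the reactant end of the path, in free energy (low modes after Grimme, 1 M) at ωB97M-V/def2-TZVP//B3LYP-D3(BJ)/def2-SVP in the gas phase. The blind forecast of 29.0 kcal/mol for the barrier in free energy (low modes after Grimme, 1 M) above the minimum at the reactant end of the path at ωB97M-V/def2-TZVP//B3LYP-D3(BJ)/def2-SVP in the gas phase lies 0.4 kcal/mol under the calculated value and counts as a hit.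

What remains is the electronic state of the saddle point and its place on the path. For this, bond orders are Wiberg bond orders in the IAO basis and charges are IAO charges, at B3LYP-D3(BJ)/def2-SVP. Silicon, the atom in transit, has Si7 with a charge of 0.88 e at the reactant end of the path and Si7 with a charge of 1.10 e at the transition state. The carbon it leaves has C6 with a charge of 0.12 e at the reactant end of the path and C6 with a charge of 0.02 e at the transition state. The oxygen it reaches has O2 with a charge of -0.39 e at the reactant end of the path and O2 with a charge of -0.47 e at the transition state.

The bonds at the saddle point can be read in the same scheme, which shows Si7-O2 with a bond order of 0.41, Si7-C6 with a bond order of 0.49 and C6-O2 with a bond order of 1.56. Measured against the two ends of the path, Si7-O2 has made 59% of its change in bond order, and Si7-C6 has made 45% of its change in bond order. On average the two forming and breaking bonds stand at 52% of their change in bond order. The blind forecast that the transition state would be late does not hold: the saddle point is central.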